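Exam question: for the step that joins `[H]/N=[NH+]\[CH-]C` and `CCO` into `CC(O)C(C)NN`, how far does the barrier differ from one level of theory to another?

Answer: begin with the groups on the reacting atoms. In `[H]/[N:9]=[NH+:4]\[CH-:1]C`, C1 carries a methyl group and a formal negative charge. It is bonded to N4, which carries a formal positive charge and is double-bonded to N9, and N9 bears one hydrogen. In `C[CH2:6]O`, C6 carries a methyl group, a hydroxyl group and, among its hydrogens, H6. The product `C[CH:1]([NH:4][NH2:9])[CH:6](C)O` has C1 joined to C6 and the former H6 on N9, and the hydroxyl group has stayed on C6. So C6-C1 forms, N9-H6 forms and C6-H6 breaks in the same step: two bonds form and one breaks.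

The saddle point of this step and the minima on both sides were optimised at B3LYP-D3(BJ)/def2-SVP. The levels B3LYP/def2-SVP and ωB97M-V/def2-TZVP are single points on those geometries. Two questions are open. What does each change of level do to the barrier? And what is the barrier at each level?

For the energies, the level is B3LYP-D3(BJ)/def2-SVP in the gas phase and the energies are given in electronic energy, unless something else is named; a barrier is counted from the separated molecules.

Begin with the level that keeps the basis set of the geometry's own level: in electronic energy in the gas phase, the change from B3LYP-D3(BJ)/def2-SVP to B3LYP/def2-SVP//B3LYP-D3(BJ)/def2-SVP raises the barrier, counted from the separated molecules, by 5.4 kcal/mol. Then comes the level with another functional and another basis set: in electronic energy in the gas phase, the change from B3LYP-D3(BJ)/def2-SVP to ωB97M-V/def2-TZVP//B3LYP-D3(BJ)/def2-SVP raises the barrier, counted from the separated molecules, by 3.5 kcal/mol.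

What, then, is the barrier itself at each level, taken in the same order? With the saddle point and the minima on both sides kept as optimised at B3LYP-D3(BJ)/def2-SVP, the barrier in electronic energy above the separated molecules in the gas phase comes to 34.0 kcal/mol at B3LYP-D3(BJ)/def2-SVP, 39.4 kcal/mol at B3LYP/def2-SVP and 37.5 kcal/mol at ωB97M-V/def2-TZVP.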